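`F[C:1]([CH:8]=[CH2:6])=[CH2:3].O=C/[CH:7]=[CH:2]/Cl`

At the saddle point the reacting atoms C1, C3, C2, C7, C6 and C8 form a ring of six, with the diene s-cis and the approach endo. The diene is `F[C:1]([CH:8]=[CH2:6])=[CH2:3]`: C1 bears the fluorine and lies between the methylene end C3 and the carbon C8, which is joined to the other methylene end C6. Its partner is `O=C/[CH:7]=[CH:2]/Cl`, in which C7 bears the aldehyde group and C2 the chlorine. Two bonds form, C6-C7 and C3-C2. Within the diene, C6-C8 drops to a single bond, C1-C3 drops to a single bond, and C8-C1 rises to a double bond. In the alkene, C7-C2 drops to a single bond. The product `O=C[C@@H:7]1[CH2:6][CH:8]=[C:1](F)[CH2:3][C@H:2]1Cl` is a cyclohexene that keeps fluorine on its double bond and carries the aldehyde group and the chlorine on neighbouring ring carbons.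

The saddle point and the minima on both sides were optimised at B3LYP-D3(BJ)/def2-SVP in the gas phase; each other level enters as a single point on those structures. How high is the barrier of this step at the level of the geometries? What do the two other levels give for it, and for the energy of the reaction? By how much does each differ from the geometry's own level?

As a convention, energies are given in electronic energy at B3LYP-D3(BJ)/def2-SVP in the gas phase, unless something else is named, and a barrier is counted from the separated molecules. For the climb to this saddle point the calculation finds a barrier of 11.9 kcal/mol in electronic energy above the separated molecules at B3LYP-D3(BJ)/def2-SVP in the gas phase. The next level in turn yields a barrier of 13.8 kcal/mol in electronic energy above the separated molecules at PBE0-D3(BJ)/def2-TZVP//B3LYP-D3(BJ)/def2-SVP in the gas phase. The third level assigns the step a barrier of 20.3 kcal/mol in electronic energy above the separated molecules at ωB97X-D/def2-TZVP//B3LYP-D3(BJ)/def2-SVP in the gas phase.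

For the reaction as a whole, the optimisation level returns a reaction energy of -46.3 kcal/mol in electronic energy between the separate, relaxed molecules of the two sides at B3LYP-D3(BJ)/def2-SVP in the gas phase. The single points come out as a reaction energy of -49.0 kcal/mol in electronic energy between the separate, relaxed molecules of the two sides at PBE0-D3(BJ)/def2-TZVP//B3LYP-D3(BJ)/def2-SVP in the gas phase and a reaction energy of -45.6 kcal/mol in electronic energy between the separate, relaxed molecules of the two sides at ωB97X-D/def2-TZVP//B3LYP-D3(BJ)/def2-SVP in the gas phase.

Now the shifts, in the same order of levels. In electronic energy in the gas phase, the change from B3LYP-D3(BJ)/def2-SVP to PBE0-D3(BJ)/def2-TZVP//B3LYP-D3(BJ)/def2-SVP raises the barrier, counted from the separated molecules, by 1.9 kcal/mol. In electronic energy in the gas phase, the change from B3LYP-D3(BJ)/def2-SVP to ωB97X-D/def2-TZVP//B3LYP-D3(BJ)/def2-SVP raises the barrier, counted from the separated molecules, by 8.4 kcal/mol.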